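`[CH2:6]=[O+:2][O-:1].FC(F)C[OH:4]`

The carbon C6 of the carbonyl oxide `[CH2:6]=[O+:2][O-:1]` carries two hydrogens and is joined by a double bond to O2, which bears a formal positive charge; the terminal oxygen O1 bears a formal negative charge. The oxygen O4 of the alcohol `FC(F)C[OH:4]` carries H4 and a difluoroethyl group, with both fluorines on the carbon beyond the methylene group. The product side holds a single molecule, the hydroperoxide `FC(F)C[O:4][CH2:6][O:2][OH:1]`. The step drawn here, read from left to right, is an addition of the O-H bond of a single water or alcohol molecule across a carbonyl oxide, computed in the gas phase. On the product side, C6-O4 is a new bond, and it places the difluoroethoxy group on C6. The hydrogen H4 changes its oxygen: O4-H4 breaks and O1-H4 forms, and O1 is now the hydroxyl oxygen of the hydroperoxide group. C6-O2 drops to a single bond. The formal charges on O1 and O2 are gone, and the product as drawn is free of charges. C6 is a methylene carbon in the product, bonded to the two oxygens O2 and O4. The geometries, the harmonic frequencies and the energies all come from one level, B3LYP-D3(BJ)/def2-SVP in the gas phase; throughout this class two molecules become one; for both reaction energies the reactant side's energy is taken off the product side's: a difference between the separate, relaxed molecules of the two sides; each species counts as an ideal gas at 1 atm, 298.15 K. This step has an electronic reaction energy of -55.1 kcal/mol; in free energy it stands at -39.4 kcal/mol: a correction of +15.7 kcal/mol. +12.6 kcal/mol is the entropy term by itself: two freely moving molecules have become one, which trades translation and rotation for vibration; zero-point energy and thermal enthalpy make up the other +3.1 kcal/mol of the correction. For the 22,021 computed steps of whatever class in which two molecules become one, the largest with 28 non-hydrogen atoms, +18.1 kcal/mol is the median correction, and from +16.1 kcal/mol to +19.7 kcal/mol lie four in five; a step of an unknown class can go by this: add 18.1 kcal/mol to its electronic reaction energy, give or take 2.0 kcal/mol. That count is mostly of cycloadditions, though, and a whole class of any kind can lie outside its margin, often at about 15 kcal/mol. The 95 steps counted for this class have their median correction at +15.4 kcal/mol, and four in five of the corrections lie between +13.6 kcal/mol and +16.6 kcal/mol; the step told here stands inside that range. The finer rule puts the reaction energy in free energy of a further step of the class at its electronic reaction energy plus 15.4 kcal/mol, margin 1.8 kcal/mol, that range's farthest reach from its median; such a margin covers the correction alone and says nothing of how accurate either reaction energy is. Here the rule by the count of molecules yields -37.0 kcal/mol and the calculation -39.4 kcal/mol: a gap of 2.4 kcal/mol, outside that rule's margin of 2.0 kcal/mol. The class's rule yields -55.1 kcal/mol plus 15.4 kcal/mol, that is -39.7 kcal/mol, and leaves 0.3 kcal/mol to the computed -39.4 kcal/mol: inside the class's margin of 1.8 kcal/mol; of the two the class's rule lands nearer.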